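`CC(C)C[C@H:5]1[CH:7]=[CH:4][CH2:6][S@:1](=O)[O:2]1`

A: Start with the six-membered ring: S1, O2, C5, C7, C4 and C6, in that order around it. C5 bears the isobutyl group and a hydrogen, and its ring neighbours are O2 and C7. C6 is a methylene group between S1 and C4. S1 carries one oxygen outside the ring as well as O2, and C7 and C4 share the ring's double bond. Both C5 and S1 are drawn with a defined configuration.

B: Then C5 holds the oxygen end of the ring and C6 the sulfur end, each next to an alkene carbon. Draw the step.

A: The step as drawn is `CC(C)C[C@H:5]1[CH:7]=[CH:4][CH2:6][S@:1](=O)[O:2]1>>CC(C)C/[CH:5]=[CH:7]/[CH:4]=[CH2:6].O=[S:1]=[O:2]`.

A: As drawn, from left to right, this step is a retro-hetero-Diels-Alder loss of sulfur dioxide from a sultine to a diene.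

B: Read the product side against the ring, atom by atom.

A: C6-S1 breaks and C5-O2 breaks. On the drawn product side, C7-C5 and C6-C4 each rise to a double bond, C4-C7 drops to a single bond, and O2-S1 rises to a double bond. S1 and O2 leave in one fragment, and the chain C5, C7, C4, C6 remains as the other, with the isobutyl group still on C5 and C6 as a methylene end.

B: Fix the conventions, then follow the path.

A: Unless something else is named, an energy here is an electronic energy at B3LYP-D3(BJ)/def2-SVP in the gas phase, and a barrier is counted from the minimum at the reactant end of the path. Bond orders are Wiberg bond orders in the IAO basis.

B: What lengths and bond orders do C6-S1 and C5-O2 have on the climb?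

A: In the calculation, at 25% of the stretch of the path in which the bonds change the electronic energy at B3LYP-D3(BJ)/def2-SVP in the gas phase is 13.1 kcal/mol above the minimum at the reactant end of the path, with C6-S1 at 2.16 Å (bond order 0.58), C5-O2 at 1.80 Å (0.61).

B: Where does the transition state lie?

A: The transition state lies at 39% of the stretch of the path in which the bonds change.

B: How high does it stand?

A: The calculation gives a barrier in electronic energy above the minimum at the reactant end of the path at B3LYP-D3(BJ)/def2-SVP in the gas phase that comes to 15.3 kcal/mol. Right beside it stands a barrier in electronic energy above the minimum at the reactant end of the path at ωB97M-V/def2-TZVP//B3LYP-D3(BJ)/def2-SVP in the gas phase that comes to 21.1 kcal/mol.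

B: How far have C6-S1 and C5-O2 changed at the transition state?

A: The two breaking bonds have made 54% of their change in bond order at the transition state, on average: by that measure (under 40% early, over 60% late) it is central; where it lies on the way, in per cent of the stretch, is another measure. The path runs in one stage.

B: And what do C6-S1 and C5-O2 show on the far side of the transition state?

A: At 96% of the stretch of the path in which the bonds change the electronic energy at B3LYP-D3(BJ)/def2-SVP in the gas phase is 7.8 kcal/mol above the minimum at the reactant end of the path, with C6-S1 at 2.76 Å (bond order 0.12), C5-O2 at 2.52 Å (0.06). The point at 96% of that stretch is not the path's end: its energy stands 2.2 kcal/mol above the minimum at the product end of the path. The step has a 5.6 kcal/mol reaction energy in electronic energy between the minima at the two ends of the path at B3LYP-D3(BJ)/def2-SVP in the gas phase.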